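Which bonds have to be made, which bonds change, and what sits at each reacting atom in `N#CC[N:7]=[N+:6]=[N-:9].C1CC1[C:8]#[CH:5]>>N#CC[n:7]1[n:6][n:9][c:8](C2CC2)[cH:5]1`? The step drawn here, read from left to right, is a 1,3-dipolar cycloaddition of an azide to an alkyne.

N7-C5 and N9-C8 have to be made: these are the two new bonds. N6-N7 and N6-N9, drawn as double bonds in the azide, and C5-C8, drawn as a triple bond in the alkyne, stay in place as bonds between the same atoms and end up as bonds of the new ring.

The azide is a chain of three nitrogen atoms, N7, N6 and N9, with a double bond drawn between each neighbouring pair. The central atom N6 carries a positive formal charge and the end atom N9 a negative one. N7, the other end of the chain, bears a cyanomethyl group: a methylene carbon that links N7 to the carbon of a cyano group.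

The alkyne has two carbons, C5 and C8. C5 is the terminal carbon and bears a hydrogen. C8 bears a cyclopropyl group, a three-membered ring of carbon atoms.

The pairing as drawn joins N7, the substituted end of the azide, to the hydrogen-bearing C5, and N9, the bare end, to the cyclopropyl-bearing C8. N6 gains no new partner.

New in the product is a five-membered ring of three nitrogen and two carbon atoms, drawn without formal charges, with the cyanomethyl group on N7, the hydrogen on C5 and the cyclopropyl group on C8.

Electronic energies in the gas phase, barriers from the separated molecules; both levels on geometries from B3LYP-D3(BJ)/def2-SVP. At B3LYP-D3(BJ)/def2-SVP this step's barrier is 13.9 kcal/mol, at B3LYP-D3(BJ)/def2-TZVP 17.3 kcal/mol: a move by +3.4 kcal/mol. Eight of ten of the 131 steps of its class computed alike show a move between +3.0 kcal/mol and +4.9 kcal/mol, with a median of +3.6 kcal/mol: this step lies inside that span. For a next step of this class computed alike: add the class's median to the barrier at B3LYP-D3(BJ)/def2-SVP and allow for 1.3 kcal/mol: in eight of ten or more of these steps the sum lay that near the barrier at B3LYP-D3(BJ)/def2-TZVP. For this step too the sum came within the allowance: 17.5 kcal/mol, 0.2 kcal/mol from its barrier at B3LYP-D3(BJ)/def2-TZVP; without the median added the miss is 3.4 kcal/mol; this step is itself among the 131 steps counted.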